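`c1csc(/[CH:5]=[CH:8]/[CH:2]=[CH2:4])c1.FC(F)[CH:7]=[O:6]`

The thienyl ring sits on C5, one end of the diene chain C5, C8, C2, C4, and the other end, C4, is a plain methylene. In the aldehyde the difluoromethyl group sits on the carbonyl carbon C7, and O6 is the carbonyl oxygen. The step as drawn: `c1csc(/[CH:5]=[CH:8]/[CH:2]=[CH2:4])c1.FC(F)[CH:7]=[O:6]>>FC(F)[C@@H:7]1[C@@H:5](c2cccs2)[CH:8]=[CH:2][CH2:4][O:6]1`. Two bonds form, C5-C7 and C4-O6, and a ring of six atoms closes. C8-C2 rises to a double bond. C5-C8 and C2-C4 drop to single bonds. C7-O6 drops to a single bond. The step drawn here, read from left to right, is a hetero-Diels-Alder reaction of a diene with a heterodienophile. The transition state here is the exo one.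

The forecaster reasoned that the step had to give up a strong carbon-oxygen pi bond. It reasoned that the new carbon-oxygen sigma bond would repay that only in part. With no Lewis acid in the gas phase, the climb was expected to exceed that of an ordinary carbon-carbon ring closure. The forecaster thought the fluorine atoms would lower the carbonyl orbital energy and narrow the gap to the diene. That should trim the barrier somewhat against a plain aldehyde. The forecaster expected the step to release energy, since two pi bonds would become two sigma bonds. The release should be smaller than in an all-carbon case, and the lost conjugation between the thienyl ring and the diene was expected to cost a bit.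

Next, the height of the barrier itself. Here the level is ωB97M-V/def2-TZVP//B3LYP-D3(BJ)/def2-SVP in the gas phase, energies are told in electronic energy and a barrier is measured from the separated molecules, save where something else is named. The calculation arrives at a 22.7 kcal/mol barrier in electronic energy above the separated molecules at ωB97M-V/def2-TZVP//B3LYP-D3(BJ)/def2-SVP in the gas phase. The blind forecast of 25.0 kcal/mol for the barrier in electronic energy above the separated molecules at ωB97M-V/def2-TZVP//B3LYP-D3(BJ)/def2-SVP in the gas phase lies 2.3 kcal/mol over the calculated value.

Where the count starts is the next thing to pin down. The two partners can also start from their complex, which gives a 24.0 kcal/mol barrier in electronic energy above the complex of the two partners at ωB97M-V/def2-TZVP//B3LYP-D3(BJ)/def2-SVP in the gas phase. Counted from the complex of the two partners the barrier in electronic energy at B3LYP-D3(BJ)/def2-SVP in the gas phase is 4.0 kcal/mol higher than counted from the separated molecules. One caution: in a basis of this size each partner borrows the other's basis functions once the two are close, which lowers the complex and the transition state by a few kcal/mol against the separated molecules (basis-set superposition).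

Now the same structures at other levels. Level after level on the same structures (the saddle point and the minima on both sides, from B3LYP-D3(BJ)/def2-SVP), the barrier in electronic energy above the separated molecules in the gas phase reads 15.7 kcal/mol at B3LYP-D3(BJ)/def2-SVP, 20.3 kcal/mol at M06-2X/6-311+G(d,p), 14.1 kcal/mol at PBE0-D3(BJ)/def2-SVP, 19.1 kcal/mol at PBE0-D3(BJ)/def2-TZVP and 22.7 kcal/mol at ωB97M-V/def2-TZVP. The shifts against the geometry's own level are worth writing down one at a time. Set against B3LYP-D3(BJ)/def2-SVP, M06-2X/6-311+G(d,p)//B3LYP-D3(BJ)/def2-SVP raises the barrier, counted from the separated molecules, by 4.6 kcal/mol; both barriers are in electronic energy in the gas phase. Next, set against B3LYP-D3(BJ)/def2-SVP, PBE0-D3(BJ)/def2-SVP//B3LYP-D3(BJ)/def2-SVP lowers the barrier, counted from the separated molecules, by 1.6 kcal/mol; both barriers are in electronic energy in the gas phase. Third, set against B3LYP-D3(BJ)/def2-SVP, PBE0-D3(BJ)/def2-TZVP//B3LYP-D3(BJ)/def2-SVP raises the barrier, counted from the separated molecules, by 3.4 kcal/mol; both barriers are in electronic energy in the gas phase.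

Solvent comes at the end of the list. Going from the gas phase to a conductor-like polarizable continuum model of acetonitrile at B3LYP-D3(BJ)/def2-SVP, in electronic energy, raises the barrier, counted from the separated molecules, by 1.4 kcal/mol. Next, going from the gas phase to the SMD (solvation model based on density) continuum model of acetonitrile at B3LYP-D3(BJ)/def2-SVP, in electronic energy, raises the barrier, counted from the separated molecules, by 1.3 kcal/mol. For the other solvent, going from the gas phase to a conductor-like polarizable continuum model of toluene at B3LYP-D3(BJ)/def2-SVP, in electronic energy, moves the barrier, counted from the separated molecules, by 0.8 kcal/mol: the two values count as about the same.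

Now where the step leads. The step has a -26.6 kcal/mol reaction energy in electronic energy between the minima at the two ends of the path at ωB97M-V/def2-TZVP//B3LYP-D3(BJ)/def2-SVP in the gas phase. The separate molecules give a -28.9 kcal/mol reaction energy in electronic energy between the separate, relaxed molecules of the two sides at ωB97M-V/def2-TZVP//B3LYP-D3(BJ)/def2-SVP in the gas phase. The path also shows a -22.3 kcal/mol reaction energy in electronic energy between the minima at the two ends of the path at B3LYP-D3(BJ)/def2-SVP in the gas phase. The blind forecast of -18.0 kcal/mol for the reaction energy in electronic energy between the separate, relaxed molecules of the two sides at ωB97M-V/def2-TZVP//B3LYP-D3(BJ)/def2-SVP in the gas phase lies 10.9 kcal/mol over the calculated value.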